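`COC(OC)[C:2]#[N+:9][S-:3].CS[CH:7]=[CH2:4]`

Which bonds have to be made, and which change their order, among C2, N9, S3, C7 and C4? Start from the reaction as drawn: `COC(OC)[C:2]#[N+:9][S-:3].CS[CH:7]=[CH2:4]>>COC(OC)[C:2]1=[N:9][S:3][CH2:4][C@H:7]1SC`. As drawn, from left to right, this step is a 1,3-dipolar cycloaddition of a nitrile sulfide to an alkene.

What is the first molecule? Read it from the left: a carbon carrying two methoxy groups and one hydrogen, then C2, then N9, then S3. C2 and N9 are joined by a triple bond, N9 carries a formal positive charge, and S3, the terminal atom, carries a formal negative charge. The three atoms C2, N9 and S3 are the reacting unit of this molecule.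

And the second molecule? It is methyl vinyl sulfide. C7 and C4 share a double bond. C7 bears one hydrogen and a methylthio group, and C4 is a methylene end with two hydrogens.

Which atoms meet? As drawn, C2 meets C7, the carbon with the methylthio group, and S3 meets C4, the methylene end. Two bonds form: C2-C7 and S3-C4. C7-C4 drops to a single bond. C2-N9, a triple bond on the left, is a double bond on the right.

What is new in the product? A five-membered ring of C2, N9, S3, C4 and C7, and the formal charges are gone. C2 now bears the carbon with the two methoxy groups, and C7 is a stereocentre, drawn with one configuration. The sulfur of the methylthio group stands outside the ring, and S3 is the ring's sulfur.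

Counted from the separated molecules: electronic energies, gas phase, geometries from B3LYP-D3(BJ)/def2-SVP throughout. Between B3LYP-D3(BJ)/def2-SVP and B3LYP-D3(BJ)/def2-TZVP this step's barrier moves by +4.2 kcal/mol: from 2.0 kcal/mol to 6.2 kcal/mol. Eight of ten of the 453 steps of its class computed alike show a move between +2.2 kcal/mol and +4.1 kcal/mol, with a median of +3.0 kcal/mol: this step lies over the upper end of that span. In eight of ten or more of these steps the class's median, added to the barrier at B3LYP-D3(BJ)/def2-SVP, gave the barrier at B3LYP-D3(BJ)/def2-TZVP to within 1.1 kcal/mol: on a next step of the class computed alike allow for that much. For this step the sum is 5.0 kcal/mol and the barrier at B3LYP-D3(BJ)/def2-TZVP 6.2 kcal/mol: 1.2 kcal/mol apart, outside the allowance.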